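A: Two bonds to name in `CC(=O)c1ccc(/[N:3]=[CH:7]/[CH:4]=[CH:1]\[CH3:2])cc1>>CC(=O)c1ccc([NH:3]/[CH:7]=[CH:4]\[CH:1]=[CH2:2])cc1`: H2-N3 forms and H2-C2 breaks.

B: And the chain between C2 and N3?

A: C2-C1 rises to a double bond and C4-C7 rises to a double bond, while C1-C4 drops to a single bond and C7-N3 drops to a single bond. The step drawn here, read from left to right, is a [1,5] sigmatropic shift of hydrogen from a methyl group, cis to the imine carbon and facing the lone pair of nitrogen, to the nitrogen of a 1-azadiene, giving a dienamine.

B: Where do the structures come from?

A: The saddle point and the minima on both sides were optimised at B3LYP-D3(BJ)/def2-SVP. Each other level is a single point on those structures.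

B: Then two questions are open. How high is the barrier to carrying H2 over to N3, and how far does that number differ from level to level?

A: Begin with the level of the structures. What follows is electronic energy at B3LYP-D3(BJ)/def2-SVP in the gas phase, with each barrier counted from the reactant at its lowest located minimum, wherever nothing else is named. The calculation gives this step a 25.8 kcal/mol barrier above the reactant at its lowest located minimum, in electronic energy at B3LYP-D3(BJ)/def2-SVP in the gas phase.

B: And the two ends of the step?

A: Between them stands a reaction energy that comes to -0.8 kcal/mol between the reactant and the product, each at its lowest located minimum, in electronic energy at B3LYP-D3(BJ)/def2-SVP in the gas phase.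

B: Now B3LYP/def2-SVP, the level that lacks the dispersion term.

A: That single point has a 27.2 kcal/mol barrier above the reactant at its lowest located minimum, in electronic energy at B3LYP/def2-SVP//B3LYP-D3(BJ)/def2-SVP in the gas phase. For the two ends, it has a reaction energy that comes to -0.4 kcal/mol between the reactant and the product, each at its lowest located minimum, in electronic energy at B3LYP/def2-SVP//B3LYP-D3(BJ)/def2-SVP in the gas phase. At B3LYP-D3(BJ)/def2-SVP, in electronic energy, the D3(BJ) dispersion term lowers the barrier, counted from the reactant at its lowest located minimum, by 1.4 kcal/mol.

B: What of PBE0-D3(BJ)/def2-SVP?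

A: On those structures, the step has a 23.9 kcal/mol barrier above the reactant at its lowest located minimum, in electronic energy at PBE0-D3(BJ)/def2-SVP//B3LYP-D3(BJ)/def2-SVP in the gas phase. Its two ends are joined by a reaction energy that comes to -1.3 kcal/mol between the reactant and the product, each at its lowest located minimum, in electronic energy at PBE0-D3(BJ)/def2-SVP//B3LYP-D3(BJ)/def2-SVP in the gas phase. Set against B3LYP-D3(BJ)/def2-SVP, PBE0-D3(BJ)/def2-SVP//B3LYP-D3(BJ)/def2-SVP lowers the barrier, counted from the reactant at its lowest located minimum, by 1.9 kcal/mol; both barriers are in electronic energy in the gas phase.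

B: Next, ωB97X-D/def2-SVP.

A: Here the transfer of H2 meets a 27.2 kcal/mol barrier above the reactant at its lowest located minimum, in electronic energy at ωB97X-D/def2-SVP//B3LYP-D3(BJ)/def2-SVP in the gas phase. The ends of the step show a reaction energy that comes to -0.3 kcal/mol between the reactant and the product, each at its lowest located minimum, in electronic energy at ωB97X-D/def2-SVP//B3LYP-D3(BJ)/def2-SVP in the gas phase. Set against B3LYP-D3(BJ)/def2-SVP, ωB97X-D/def2-SVP//B3LYP-D3(BJ)/def2-SVP raises the barrier, counted from the reactant at its lowest located minimum, by 1.4 kcal/mol; both barriers are in electronic energy in the gas phase.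

B: That leaves M06-2X/6-31G(d), which also has its own basis set.

A: This single point gives the step a 31.3 kcal/mol barrier above the reactant at its lowest located minimum, in electronic energy at M06-2X/6-31G(d)//B3LYP-D3(BJ)/def2-SVP in the gas phase. For its two ends, there is a reaction energy that comes to 4.2 kcal/mol between the reactant and the product, each at its lowest located minimum, in electronic energy at M06-2X/6-31G(d)//B3LYP-D3(BJ)/def2-SVP in the gas phase. Set against B3LYP-D3(BJ)/def2-SVP, M06-2X/6-31G(d)//B3LYP-D3(BJ)/def2-SVP raises the barrier, counted from the reactant at its lowest located minimum, by 5.5 kcal/mol; both barriers are in electronic energy in the gas phase.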